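`CC(C)(C)[C:6]1=[C:4](Cl)[C:8](=O)[C:7](=[O:2])[N:3]1C>>CC(C)(C)/[C:6](=[N:3]\C)[C:4](Cl)=[C:8]=O.[C-:7]#[O+:2]`

`C[N:3]1[C:7](=[O:2])[C:8](=O)[C:4](Cl)=[C:6]1c1c(F)c(F)c(F)c(F)c1F>>C/[N:3]=[C:6](\c1c(F)c(F)c(F)c(F)c1F)[C:4](Cl)=[C:8]=O.[C-:7]#[O+:2]`

Each of the two reactions drawn here, read from left to right, is a loss of carbon monoxide from a pyrrole-2,3-dione to an imidoylketene.

The single change between the two structures is the group on C6: a tert-butyl group in the tert-butyl member, a pentafluorophenyl group in the pentafluorophenyl member. Each reactant is a five-membered ring of one nitrogen and four carbons. Going round it, N3 carries a methyl group and is bonded to C7, which bears the carbonyl oxygen O2. C7 is bonded to C8, a second carbonyl carbon, and C8 to C4, which carries chlorine. C4 is joined by a double bond to C6, and C6 is bonded to N3.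

No bond forms between atoms that were apart in the reactant; in both members N3-C7 breaks and C7-C8 breaks. The ring opens, and C7 departs with O2 as carbon monoxide, with C7-O2 rising to a triple bond. In the open chain, N3-C6 rises to a double bond, C4-C6 drops to a single bond, and C8-C4 rises to a double bond.

The varied group stands on C6. C6 is an end of neither broken bond; it is next to N3, which loses its bond to C7. The products of each member are carbon monoxide and an imidoylketene, whose chain carries the methyl group on N3, the varied group on C6, chlorine on C4 and the remaining oxygen on C8.

The level B3LYP-D3(BJ)/def2-SVP and the gas phase apply to every barrier here; no lower barrier is named where the two lie within 1.0 kcal/mol; for either member a barrier is the height above the reactant at its lowest located minimum; one set of geometries, from B3LYP-D3(BJ)/def2-SVP, serves both kinds of energy, and the harmonic frequencies come from there too; 298.15 K and 1 atm, ideal gas, are the conditions of the free energies.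

The tert-butyl member comes to a barrier of 55.1 kcal/mol in electronic energy, the pentafluorophenyl member to one of 48.2 kcal/mol: the pentafluorophenyl member has the lower barrier, by 6.9 kcal/mol.

The barriers in free energy are 49.8 kcal/mol for the tert-butyl member and 43.1 kcal/mol for the pentafluorophenyl member, a gap of 6.7 kcal/mol with the pentafluorophenyl member as the lower.

Going from electronic energy to free energy, the barrier of the tert-butyl member moves by -5.3 kcal/mol, that of the pentafluorophenyl member by -5.1 kcal/mol; taken as the pentafluorophenyl member's barrier less the tert-butyl member's, the gap is -6.9 kcal/mol in electronic energy and -6.7 kcal/mol in free energy, a move of 0.2 kcal/mol.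

With 252 pairs of 158 reactions of this class counted, barriers move by 4.8 kcal/mol in the median, gaps by 0.3 kcal/mol, each taken without its sign; in eight of ten pairs the gap moves by 0.7 kcal/mol at most; 186 of the pairs have a gap that is called in electronic energy: in free energy the order is kept in 180 of these, turned round in none and too close to call in 6; this pair is one of those counted.

Turning to a further pair of the class, the gap in free energy is estimated as the gap in electronic energy, plus or minus 0.7 kcal/mol in eight cases of ten; the barriers themselves move at least twice as far: 4.8 kcal/mol in the median against 0.3 kcal/mol; how true the harmonic treatment is lies outside these numbers.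

This pair's gap moves by 0.2 kcal/mol, within the allowance of 0.7 kcal/mol; the pentafluorophenyl member has the lower barrier in electronic energy and in free energy alike: the order holds.

How often such an estimate holds was counted on some computed cases of the class; for further cases it may hold less often.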